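The bonds that have to be made and broken are read from the reaction as drawn: `Fc1ccccc1[C:6]#[N+:8][S-:7].CS[CH:3]=[CH2:1]>>CS[C@@H:3]1[C:6](c2ccccc2F)=[N:8][S:7][CH2:1]1`. The step drawn here, read from left to right, is a 1,3-dipolar cycloaddition of a nitrile sulfide to an alkene. Two bonds are new on the product side: C6-C3 joins the nitrile carbon to the alkene carbon that carries the methylthio group, and S7-C1 joins the terminal sulfur to the methylene end of the alkene. No connection between atoms is cut outright. What is gone is bond multiplicity: C3-C1, the double bond of the alkene, drops to a single bond, and C6-N8, drawn triple on the left, is drawn double on the right. The nitrile sulfide `Fc1ccccc1[C:6]#[N+:8][S-:7]` has a formal positive charge on N8 and a formal negative charge on S7, and its carbon C6 bears an ortho-fluorophenyl group. The alkene partner is `[CH2:1]=[CH:3]SC`, with C1 as an unsubstituted methylene end. The product `CS[C@H:3]1[CH2:1][S:7][N:8]=[C:6]1c1ccccc1F` is one molecule without formal charges, in which C3, C6, N8, S7 and C1 make up a five-membered ring. C3 is a stereocentre in the product, and the drawing gives one configuration there. Geometries, harmonic frequencies and energies are all computed at B3LYP-D3(BJ)/def2-SVP in the gas phase; a reaction energy here is the product side's energy less the reactant side's, taken between the separate, relaxed molecules of the two sides; the class is one in which two molecules become one; each species counts as an ideal gas at 1 atm, 298.15 K. This step's reaction energy: -44.6 kcal/mol in electronic energy, -27.2 kcal/mol in free energy; the correction is +17.4 kcal/mol. +14.8 kcal/mol is the entropy term by itself: two freely moving molecules have become one, which trades translation and rotation for vibration; the rest of the correction, +2.6 kcal/mol, is zero-point energy and thermal enthalpy. Over all 22,021 computed steps in which two molecules become one, whatever their class, none larger than 28 non-hydrogen atoms, around a median of +18.1 kcal/mol, four in five of the corrections lie from +16.1 kcal/mol to +19.7 kcal/mol; a step of an unknown class can go by this: add 18.1 kcal/mol to its electronic reaction energy, give or take 2.0 kcal/mol. That margin comes from the classes counted, most of them cycloadditions, and does not hold for every class: many steps that join two molecules add only about 15 kcal/mol. Set apart as this class, 792 counted steps show a median correction of +17.5 kcal/mol, with +16.2 kcal/mol to +18.8 kcal/mol for four in five; the step told here stands inside that range. For a further step of the class: add 17.5 kcal/mol to its electronic reaction energy to obtain the one in free energy; margin 1.3 kcal/mol (how far that range reaches from its median); such a margin covers the correction alone and says nothing of how accurate either reaction energy is. On this step, by the count of molecules alone, -44.6 kcal/mol plus 18.1 kcal/mol gives -26.5 kcal/mol, 0.7 kcal/mol from the computed -27.2 kcal/mol: inside the count's margin of 2.0 kcal/mol. The class's rule on this step: -44.6 kcal/mol plus 17.5 kcal/mol gives -27.1 kcal/mol, 0.1 kcal/mol from the computed -27.2 kcal/mol, inside the class's margin of 1.3 kcal/mol; of the two the class's rule lands nearer.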